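We have this on the board: `C[C:8]([CH3:9])=[C:3](C)[CH-:4][N+:7]#[C:1]c1ccncc1>>C[C:8](=[CH2:9])/[C:3](C)=[CH:4]\[N:7]=[CH:1]\c1ccncc1`. Let us read the left side along the chain. C8 carries two methyl groups, and C9 is one of them, with H9 among its hydrogens. C8 is double-bonded to C3, which bears a methyl group of its own. C3 is joined to C4, a carbon with one hydrogen and the formal negative charge. C4 is bonded to N7, which has the formal positive charge, and N7 is triple-bonded to C1. C1, the carbon that receives H9, carries a pyridine ring.

As drawn, from left to right, this step is a [1,6] shift of hydrogen from a methyl group, cis to the dipole on the far carbon of the vinyl group, to the nitrile carbon of a C-vinyl nitrile ylide, giving a 2-azatriene.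

As drawn, H9-C9 breaks and H9-C1 forms. In the same step C9-C8 rises to a double bond, C3-C4 rises to a double bond, C8-C3 drops to a single bond, and N7-C1 drops to a double bond. What do we want to ask? Where does H9 stand at the saddle point, how far has each of its two bonds come, and how high is the climb?

One convention before we go on: bond orders are Wiberg bond orders in the IAO basis and charges are IAO charges, at B3LYP-D3(BJ)/def2-SVP. The optimised saddle point has H9-C1 at 1.47 Å and H9-C9 at 1.27 Å at the transition state, with a single imaginary frequency of 942i cm-1. In bond order we find H9-C1 with a bond order of 0.35 at the transition state and H9-C9 with a bond order of 0.57. The carbon chain shows C8-C3 with a bond order of 1.50 and C3-C4 with a bond order of 1.27.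

How far has each bond to H9 travelled? H9-C1 has made 38% of its change in bond order, and H9-C9 has made 39% of its change in bond order. In the calculation, at the transition state, H9-C9 and H9-C1 are about equally far along. Where does this point lie between the two ends? Here the saddle point is early, and the path runs in one stage.

Does the charge on the migrating atom change on the way? H9 carries 0.13 e on H9 at the reactant end of the path and 0.12 e on H9 at the transition state.

Now the energies. Here the level is ωB97M-V/def2-TZVP//B3LYP-D3(BJ)/def2-SVP in the gas phase, energies are told in free energy (low modes after Grimme, 1 atm) and a barrier is measured from the reactant at its lowest located minimum, save where something else is named. The climb comes out as a 14.1 kcal/mol barrier above the reactant at its lowest located minimum, in free energy (low modes after Grimme, 1 atm) at ωB97M-V/def2-TZVP//B3LYP-D3(BJ)/def2-SVP in the gas phase. Where does the step end? It closes with a reaction energy that comes to -25.3 kcal/mol between the reactant and the product, each at its lowest located minimum, in free energy (low modes after Grimme, 1 atm) at ωB97M-V/def2-TZVP//B3LYP-D3(BJ)/def2-SVP in the gas phase.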